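`CO/[CH:9]=[CH:8]/[CH:3]=[CH:7]/COC/[CH:4]=[CH:6]/OC`

C9-C6 and C7-C4 are the two bonds to form, and C9-C8, C3-C7 and C6-C4 are the double bonds to give up, as the labelled reaction has it: `CO/[CH:9]=[CH:8]/[CH:3]=[CH:7]/COC/[CH:4]=[CH:6]/OC>>CO[C@@H:9]1[CH:8]=[CH:3][C@@H:7]2COC[C@H:4]2[C@@H:6]1OC`. The step drawn here, read from left to right, is an intramolecular Diels-Alder reaction. The reactant is one open chain. Its diene runs C9, C8, C3, C7, with a methoxy group on C9. A methylene, an ether oxygen and another methylene link C7 to C4, and C4 carries the double bond to C6, which bears the second methoxy group. C8-C3 rises to a double bond. The product is a fused bicyclic ether. Its six-membered carbocycle holds C9, C8, C3, C7, C4 and C6 in that order round the ring, and its five-membered ether ring holds C7, a methylene, the oxygen, a methylene and C4. The two rings share C7-C4. In the product, C9 and C6 are neighbours, and each has one hydrogen and one methoxy group. C7 and C4 each have one hydrogen and one methylene of the link. The product is drawn with a set configuration at all four of these carbons. By reaction energy is meant the difference between the reactant and the product, each at its lowest located minimum; all energies are electronic energies in the gas phase; one set of geometries, optimised at B3LYP-D3(BJ)/def2-SVP, serves both levels. This step's reaction energy is -21.1 kcal/mol at B3LYP-D3(BJ)/def2-SVP and -16.9 kcal/mol at B3LYP-D3(BJ)/def2-TZVP; that is a shift of +4.2 kcal/mol. Within the class, over 360 counted steps, the same change of level shifts the reaction energy by +6.1 kcal/mol in the median, by +5.0 kcal/mol to +7.9 kcal/mol in eight of ten; this step is among those counted and lies under that span. On a further step of the class, the estimate of the reaction energy at B3LYP-D3(BJ)/def2-TZVP is the value at B3LYP-D3(BJ)/def2-SVP plus 6.1 kcal/mol; 1.8 kcal/mol is the margin, that span's farthest reach from its median; such a margin covers the move from one level to the other and says nothing of the error left at the second. Worked on this step, -21.1 kcal/mol plus 6.1 kcal/mol makes -15.0 kcal/mol; the calculation at B3LYP-D3(BJ)/def2-TZVP has -16.9 kcal/mol; the two values lie 1.9 kcal/mol apart, outside the margin. With the geometries unchanged, a better level, ωB97M-V/def2-TZVP, gives this step a reaction energy of -27.5 kcal/mol.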